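The reaction `[CH3:1][OH:7].CC(C)(c1ncco1)[CH:8]=[O:3]>>[CH2:1]=[O:7].CC(C)(c1ncco1)[CH2:8][OH:3]` has four bonds to make or break, named by the labels on their atoms: H1-C8 and H7-O3 form, H1-C1 and O7-H7 break. As drawn, from left to right, this step is an uncatalysed transfer of two hydrogens from an alcohol to a carbonyl group.

The left side holds two molecules. One is methanol, `[CH3:1][OH:7]`: a single carbon, C1, joined to the oxygen O7 and to three hydrogens, of which H1 is the one that moves. O7 carries H7. Beyond O7 and its hydrogens, C1 bears no substituent. The other molecule is the aldehyde `CC(C)([CH:8]=[O:3])c1ncco1`. Its carbonyl carbon C8 bears one hydrogen, the doubly bonded oxygen O3 and a quaternary carbon. That quaternary carbon, next to C8, bears two methyl groups and an oxazole ring and has no hydrogen of its own. The ring has five atoms, among them one nitrogen and one oxygen, and it is joined through the carbon that stands between these two ring heteroatoms. O3 is bonded to C8 alone.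

The labels trace the two hydrogens across the gap between the molecules: H1 passes from C1 to C8, and H7 passes from O7 to O3. One hydrogen therefore travels between two carbons, the other between two oxygens. C1 stays bonded to O7, and C1-O7 rises to a double bond. C8 stays bonded to O3, and C8-O3 drops to a single bond. The right side accordingly shows formaldehyde, `[CH2:1]=[O:7]`, in which C1 keeps its two remaining hydrogens and O7 carries no hydrogen. Beside it stands the primary alcohol `CC(C)([CH2:8][OH:3])c1ncco1`, in which C8 bears the former H1 and the hydrogen it had as an aldehyde, and O3 bears the former H7. No carbon-carbon bond forms or breaks, and the quaternary carbon, the two methyl groups and the oxazole ring appear on the right as they were drawn on the left. Each side of the arrow thus holds one alcohol and one carbonyl compound: the alcohol carbon of methanol becomes a carbonyl carbon, and the carbonyl carbon of the aldehyde becomes an alcohol carbon.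

How far a bond has come means the share that it has made of its change in Wiberg bond order between the path's two ends; energies are electronic, at B3LYP-D3(BJ)/def2-SVP, in the gas phase, counted from the complex of the two partners. The barrier comes to 30.0 kcal/mol, the reaction energy to +5.2 kcal/mol. The saddle point has H1-C8 at 1.33 Å (bond order 0.47), H7-O3 at 1.20 Å (bond order 0.43), H1-C1 at 1.34 Å (bond order 0.46) and O7-H7 at 1.19 Å (bond order 0.44). On the mean the four forming and breaking bonds have come 50% of their way at the saddle point; the 93 steps of its class computed alike show a median of 51%, eight of ten between 48% and 53%: this step lies inside that span. Of these steps the half with a reaction energy of +5.8 kcal/mol or under has its saddle points at a median of 50%, the other half at 52%: in this class the bonds have come less far at the saddle points of the less uphill steps; this step is of the less uphill half. Its class beside two others computed alike, in the order of their median reaction energies; each gives that median and the median of how far the bonds have come at the saddle points: a reduction of a carbonyl group by a borane (hydride from boron to carbon), 143 steps: -41.0 kcal/mol, 31%; a 1,3-dipolar cycloaddition of a nitrone to an alkene, 399 steps: -20.2 kcal/mol, 39%; this step's class, 93 steps: +5.8 kcal/mol, 51%. In this step's class the bonds have come within 3 points of the class's median in eight of ten or more of the steps: so much to allow for on a next step of the class; less far the less uphill that next step is.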